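`CCC(=O)[CH2:8][C@@H:4](CC)[O:7][C:6](SC)=[S:1]`

H8-S1, H8-C8 and C4-O7 are the bonds to watch in `CCC(=O)[CH2:8][C@@H:4](CC)[O:7][C:6](SC)=[S:1]>>CCC(=O)/[CH:8]=[CH:4]/CC.CS[C:6](=[O:7])[SH:1]`: H8-S1 forms, while H8-C8 and C4-O7 break. That reaction is the propanoyl member, with the propanoyl group on C8. The other member, `CC[C@H:4]([CH2:8]CC(=O)OC)[O:7][C:6](=[S:1])SC`, carries a (methoxycarbonyl)methyl group at that same position, and nothing else differs. The change sits on a reacting atom, C8, whose bond H8-C8 breaks.

Two things must be known before anything is claimed. What does this swap do to the barrier, and which of the three bonds answers to it? For the energies, what follows is electronic energy at ωB97M-V/def2-TZVP on geometries from B3LYP-D3(BJ)/def2-SVP in the gas phase, with each barrier counted from the reactant at its lowest located minimum, wherever nothing else is named. In the calculation, from the (methoxycarbonyl)methyl member to the propanoyl member the barrier in electronic energy above the reactant at its lowest located minimum at ωB97M-V/def2-TZVP//B3LYP-D3(BJ)/def2-SVP in the gas phase goes down by 5.4 kcal/mol, from 43.3 kcal/mol to 37.9 kcal/mol.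

Now the transition states, one bond at a time. For that, by bond order is meant the Wiberg bond order in the IAO basis, by charge the IAO charge, at B3LYP-D3(BJ)/def2-SVP. Start at C8, the atom that carries the group. How long is H8-C8 at each saddle point? The calculation finds that H8-C8 at the transition state of the propanoyl member, 1.29 Å, is longer than that bond at the transition state of the (methoxycarbonyl)methyl member, 1.24 Å. What charge does C8 itself carry there? Here the charge on C8 at the transition state of the propanoyl member, -0.32 e, is more negative than that at the transition state of the (methoxycarbonyl)methyl member, -0.25 e. Next comes the receiving end: how close has H8 come to S1? In the optimised structures, H8-S1 at the transition state of the propanoyl member, 1.73 Å, is shorter than that bond at the transition state of the (methoxycarbonyl)methyl member, 1.81 Å. Do the atoms of the transfer differ as well, and O7 with them? The two members are about the same in the charge on H8, the charge on O7 and the charge on S1, all at the transition state.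

C4-O7 remains, the bond at the neighbour of C8. How far have C4 and O7 parted? Computed, C4-O7 at the transition state of the (methoxycarbonyl)methyl member, 2.16 Å, is longer than that bond at the transition state of the propanoyl member, 2.04 Å. Within one member, how do these bonds stand against each other? C4-O7 is further along than H8-S1 at the transition state of the (methoxycarbonyl)methyl member, and C4-O7 is further along than H8-C8 at the transition state of the (methoxycarbonyl)methyl member. The other member needs its own check: at the transition state of the propanoyl member, H8-C8 is less advanced than C4-O7.

Where on the path do the saddle points stand? Along the reaction coordinate, the transition state is central in both members. Where does the step end, once the products have separated? At that end, the reaction energy in electronic energy between the separate, relaxed molecules of the two sides at ωB97M-V/def2-TZVP//B3LYP-D3(BJ)/def2-SVP in the gas phase for the (methoxycarbonyl)methyl member, 16.4 kcal/mol, is higher than that for the propanoyl member, 11.9 kcal/mol. And does the gap in barriers persist at the level of the geometries? There, the barrier in electronic energy above the reactant at its lowest located minimum at B3LYP-D3(BJ)/def2-SVP in the gas phase for the propanoyl member, 32.7 kcal/mol, is lower than that for the (methoxycarbonyl)methyl member, 35.8 kcal/mol.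

Does the barrier go along with the C4-O7 distance at the transition state? In this pair the lower barrier in electronic energy above the reactant at its lowest located minimum at ωB97M-V/def2-TZVP//B3LYP-D3(BJ)/def2-SVP in the gas phase goes with the shorter C4-O7 distance at the transition state.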